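The forecaster could see the structures and which bonds change, and it could see no number of the calculation. The step as drawn is `O=C1CC[N+:5](=[CH2:7])[N-:8]1.CCO[C:3](C)=[CH2:2]>>CCO[C@@:3]1(C)[CH2:7][N:5]2CCC(=O)[N:8]2[CH2:2]1`. As drawn, from left to right, this step is a 1,3-dipolar cycloaddition of an azomethine imine to an alkene. Partner A is `[CH2:7]=[N+:5]1CCC(=O)[N-:8]1`, which bears N5, C7 and N8, and partner B is `[CH2:2]=[C:3](C)OCC`, which bears C2 and C3.

What can be read off these structures? In partner A, C7 is a methylene group double-bonded to N5, and N5 is bonded to N8 inside a ring that carries a carbonyl group next to N8. In partner B, C2 is the methylene end of a double bond, and C3 bears an ethoxy group and a methyl group. Two bonds form, C7-C3 and N8-C2. C7-N5 and C3-C2 each drop to a single bond.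

How high should the barrier be? The forecaster reasoned that two molecules becoming one would pay a penalty in free energy. It reasoned that an enol ether meeting a dipole with only a lactam for activation would face an intrinsic barrier of its own. The forecaster concluded that these two costs would fix the height of the climb.

Where should the forming bonds stand at the saddle point? The forecaster expected C7-C3 to stay somewhat long because of the ethoxy and methyl groups on C3. The forecaster reasoned that N8-C2 would be the shorter bond because it would join an anionic nitrogen to an open methylene.

And where should the transition state lie along the path? The forecaster reasoned that neither new bond would enjoy a clean donor-acceptor advantage. The forecaster judged that the degree of bond formation would place the transition state centrally between reactants and product.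

Now the calculation, beginning with the lengths. The optimised structure has C7-C3 at 2.11 Å at the transition state; the forecast of 2.30 Å for C7-C3 was 0.19 Å too long. The path ends with C7-C3 at 1.55 Å at the product end of the path.

The other new bond comes next. The saddle point shows N8-C2 at 2.16 Å at the transition state; the forecast of 2.15 Å for N8-C2 was 0.01 Å too short, which counts as a hit. The path ends with N8-C2 at 1.44 Å at the product end of the path.

For the next question, bond orders are Wiberg bond orders in the IAO basis and charges are IAO charges, at B3LYP-D3(BJ)/def2-SVP. How far have the bonds come? The forming pair shows C7-C3 with a bond order of 0.43 at the transition state and N8-C2 with a bond order of 0.37. The two bonds drawn double in the reactants show C7-N5 with a bond order of 1.30 and C3-C2 with a bond order of 1.39. C7-C3 has covered 45% of the way to its product bond order, and N8-C2 has covered 37% of the way to its product bond order. On average the two forming bonds stand at 41% of their change in bond order. As for the overall position, the blind forecast that the transition state would be central holds: this is a central transition state.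

Does charge pass between the partners on the way up? Partner A has taken up 0.05 e of charge at the transition state, and partner B has given up 0.05 e of charge at the transition state. On C2 the calculation places a charge of -0.42 e on C2 at the reactant end of the path and a charge of -0.28 e on C2 at the transition state.

The energies remain, and one convention comes with them: unless the sentence names something else, read every energy as free energy (low modes after Grimme, 1 atm) at ωB97M-V/def2-TZVP on geometries from B3LYP-D3(BJ)/def2-SVP in the gas phase and every barrier as measured from the separated molecules.

Which pair of orbitals faces the narrower gap? The gap from the HOMO of partner B to the LUMO of partner A at B3LYP-D3(BJ)/def2-SVP, 4.4 eV, is smaller than the gap from the HOMO of partner A to the LUMO of partner B at B3LYP-D3(BJ)/def2-SVP, 7.1 eV.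

What does it cost to bring the partners into their saddle-point shapes? The electronic distortion energy of partner B at B3LYP-D3(BJ)/def2-SVP in the gas phase, 16.3 kcal/mol, is smaller than that of partner A, 18.7 kcal/mol. The 18.7 kcal/mol of electronic energy to distort partner A, the 16.3 kcal/mol of electronic energy to distort partner B and the electronic interaction energy of -20.3 kcal/mol between them add up to the barrier of 14.7 kcal/mol in electronic energy above the separated molecules at B3LYP-D3(BJ)/def2-SVP in the gas phase.

Across the whole step the calculation arrives at a reaction energy of -20.0 kcal/mol at ωB97M-V/def2-TZVP//B3LYP-D3(BJ)/def2-SVP in the gas phase, in free energy (low modes after Grimme, 1 atm), between the separate, relaxed molecules of the two sides.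

The remaining question is the height of the climb, and here the calculation gives a barrier of 36.1 kcal/mol at ωB97M-V/def2-TZVP//B3LYP-D3(BJ)/def2-SVP in the gas phase, in free energy (low modes after Grimme, 1 atm), above the separated molecules. The blind forecast of 27.0 kcal/mol for the barrier in free energy (low modes after Grimme, 1 atm) above the separated molecules at ωB97M-V/def2-TZVP//B3LYP-D3(BJ)/def2-SVP in the gas phase was 9.1 kcal/mol too low.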